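The bonds to be made and broken in `Brc1ccc([C:9](=[S:8])[O:5][c:4]2ccccc2)cc1>>Brc1ccc([C:9]([S:8][c:4]2ccccc2)=[O:5])cc1` are C4-S8, which forms, and C4-O5, which breaks. C4 belongs to the phenyl ring that carries no bromine, and in the structure on the left it is bonded to O5. O5 and S8 both stand on C9, which also bears the bromophenyl ring. On the left, O5-C9 is drawn single and C9-S8 double; on the right the two are exchanged. So O5-C9 rises to a double bond and C9-S8 drops to a single bond, while the phenyl ring itself stays intact. The step drawn here, read from left to right, is a 1,3 shift of an aryl group from oxygen to sulfur in O-aryl thiono compounds.

How high does the saddle point between these two structures stand? From which point is that height counted? What becomes of the number when the same geometries are taken to other levels? And where does the step end? Each number below belongs to one and the same saddle point, and what varies is only how it is quoted.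

For the energies, the level is ωB97M-V/def2-TZVP//B3LYP-D3(BJ)/def2-SVP in the gas phase, the energies are given in electronic energy and a barrier is counted from the reactant at its lowest located minimum, unless something else is named. The step then has a barrier of 43.5 kcal/mol at ωB97M-V/def2-TZVP//B3LYP-D3(BJ)/def2-SVP in the gas phase, in electronic energy, above the reactant at its lowest located minimum. The reactant is a single molecule, so the count involves separated partners nowhere. The minimum at the reactant end of the path is a starting point of its own. From that point, the calculation shows a barrier of 43.5 kcal/mol at ωB97M-V/def2-TZVP//B3LYP-D3(BJ)/def2-SVP in the gas phase, in electronic energy, above the minimum at the reactant end of the path.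

The saddle point and its neighbouring minima can also be taken, unchanged, to other levels. The barrier in electronic energy above the reactant at its lowest located minimum in the gas phase, always with the saddle point and the minima on both sides as optimised at B3LYP-D3(BJ)/def2-SVP, comes to 42.1 kcal/mol at B3LYP-D3(BJ)/def2-SVP, 41.4 kcal/mol at B3LYP-D3(BJ)/6-31G(d), 46.3 kcal/mol at M06-2X/def2-TZVP, 43.9 kcal/mol at ωB97X-D/def2-TZVP and 43.5 kcal/mol at ωB97M-V/def2-TZVP. Three of these levels can be set against the level of the geometries. Taking them in turn, set against B3LYP-D3(BJ)/def2-SVP, B3LYP-D3(BJ)/6-31G(d)//B3LYP-D3(BJ)/def2-SVP moves the barrier, counted from the reactant at its lowest located minimum, by 0.7 kcal/mol: the two values count as about the same; both barriers are in electronic energy in the gas phase. Next, set against B3LYP-D3(BJ)/def2-SVP, M06-2X/def2-TZVP//B3LYP-D3(BJ)/def2-SVP raises the barrier, counted from the reactant at its lowest located minimum, by 4.2 kcal/mol; both barriers are in electronic energy in the gas phase. Then, set against B3LYP-D3(BJ)/def2-SVP, ωB97X-D/def2-TZVP//B3LYP-D3(BJ)/def2-SVP raises the barrier, counted from the reactant at its lowest located minimum, by 1.8 kcal/mol; both barriers are in electronic energy in the gas phase.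

The path ends with a reaction energy of -9.0 kcal/mol at B3LYP-D3(BJ)/def2-SVP in the gas phase, in electronic energy, between the minima at the two ends of the path. The step carries a reaction energy of -10.8 kcal/mol at ωB97M-V/def2-TZVP//B3LYP-D3(BJ)/def2-SVP in the gas phase, in electronic energy, between the minima at the two ends of the path.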